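Which bonds have to be made and broken in `CC(C)(O)[N:4]([OH:1])[O:9][CH3:6]>>CC(C)(O)[N+:4]([OH:1])([O-:9])[CH3:6]`? Sorted by what happens to the bonds, this step stands with steps that start from one molecule, from two public data sets, recomputed alike, in which likewise a carbon-nitrogen bond forms and a carbon-oxygen bond breaks. Membership goes by the changing bonds and by which of them share an atom, not by what else the molecule bears; the largest member has 10 non-hydrogen atoms.

Two bonds answer that question: C6-N4 forms and C6-O9 breaks. The methyl carbon C6 thereby passes from oxygen O9 to nitrogen N4, within a single molecule.

What does the reactant hold at these atoms? It is a neutral open-chain molecule, and no atom in it carries a formal charge. N4 has three single bonds: to the hydroxyl oxygen O1, to O9, and to a carbon that bears two methyl groups and a hydroxyl group of its own. O9 links N4 to C6, which makes O9 and C6 a methoxy group on nitrogen.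

What is new in the product? C6 is now a methyl group on N4, which bears four substituents and a formal positive charge. O9 is bound to N4 alone and carries a formal negative charge.

Which atoms make up the ring at the saddle point? C6, N4 and O9 form a three-membered ring there, and O1 lies outside it.

How high is the barrier to this methyl shift?

On geometries from B3LYP-D3(BJ)/def2-SVP throughout: electronic energies in the gas phase, with barriers from the minimum at the reactant end of the path. At B3LYP-D3(BJ)/def2-SVP this step's barrier is 72.4 kcal/mol, at ωB97M-V/def2-TZVP 72.1 kcal/mol: a move by -0.3 kcal/mol. Of its class 120 steps are computed alike: for them that move has a median of -0.6 kcal/mol, and eight of ten lie between -2.1 kcal/mol and +3.6 kcal/mol: this step lies inside that span. The class moves by -0.6 kcal/mol in the median, by less than its allowance; on a single step the median may help or not; the barrier at ωB97M-V/def2-TZVP of a next step computed alike is estimated by its barrier at B3LYP-D3(BJ)/def2-SVP with the class's median added, give or take 4.2 kcal/mol: the sum lay that near in eight of ten or more of the steps counted. On this step itself the barrier at B3LYP-D3(BJ)/def2-SVP lies 0.3 kcal/mol from the one at ωB97M-V/def2-TZVP; the median added brings it to 71.8 kcal/mol, 0.3 kcal/mol away: within the allowance. This step belongs to the 120 steps counted.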